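Before any number, what sits on the reacting atoms has to be read off the drawing: `[O-:9][C@:3](OC(C)(C)C)(Oc1ccccc1)[NH2+:1][C@@H](c1ccccc1)CC1CCCCC1.[c:10]1(cccc[nH:4]1)=[O:11]>>C1CCC(C[C@H](c2ccccc2)[NH:1][C@:3](Oc2ccccc2)(OC(C)(C)C)[OH:9])CC1.c1[n:4][c:10](ccc1)[OH:11]`. C3 carries a tert-butoxy group, a phenoxy group, the negatively charged O9 and the positively charged N1. N1 bears H1 and a carbon with a phenyl group and a cyclohexylmethyl group. In the pyridone, N4 bears H4 and is bonded to C10, which carries O11 as a carbonyl oxygen. In the products, the former H4 sits on O9, N1 is neutral, the former H1 sits on O11, and N4 carries no hydrogen.

The change drawn is a proton relay through 2-pyridone that turns a zwitterionic tetrahedral adduct into the neutral one.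

Which bonds have to change? O9-H4 and H1-O11 form; N1-H1 and N4-H4 break. The drawing fixes that much, but it gives neither a distance nor an energy. What can be argued from it alone?

The forecaster reasoned that the reactant was a high-lying species with separated charges on atoms bonded to the same carbon. It reasoned that removing the charge separation would release a great deal of energy. It expected the barrier to come mainly from compressing the contacts with the pyridone and shifting the first proton. The forecaster argued that the strongly basic O9 would drive H4 off N4 first. It expected N4-H4 to be stretched at the transition state. It also expected H1 to stay mainly on N1, with its contact to O11 tightening as negative charge built on the pyridone.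

Those claims concern one geometry, and they can be tested only with distances. What has to be known is where each hydrogen lies between its two neighbours. For reference, the computation shows N1-H1 of length 1.05 Å at the reactant end and an N4-H4 distance of 1.05 Å in the path's first minimum. The optimised structure has 1.16 Å for O9-H4 and 1.42 Å for H1-O11 and 1.13 Å for N1-H1 and 1.34 Å for N4-H4 at the saddle. On the ring nitrogen's side, the forecast of 1.20 Å for N4-H4 is 0.14 Å shorter than the calculated value. The forecast of 1.45 Å for H1-O11 is 0.03 Å longer than the calculated value.

Distances alone leave open how much of each bond is present. What do the bond orders say? Bond orders are of Wiberg's kind, taken from GFN2-xTB. Around H4, the structure has N4-H4 with a bond order of 0.37 at the saddle and O9-H4 with a bond order of 0.50. Around H1, it has N1-H1 with a bond order of 0.64 and H1-O11 with a bond order of 0.24. The carbon-oxygen bonds at O9 and O11 show C3-O9 with a bond order of 1.11 and O11-C10 with a bond order of 1.37.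

Only now can the energy be asked about: how high is the barrier? Energies are gas-phase electronic energy, counted from the minimum at the start of the path, where nothing else is named; in that minimum the molecules lie together as a single complex. The origin of the energies and geometries is OrbMol v2 (a neural network potential). This step carries a 4.8 kcal/mol barrier. The blind forecast of 2.5 kcal/mol for the barrier lies 2.3 kcal/mol under the calculated value. The path was followed from a single initial conformer.

And where does the step finish? The calculation assigns it a reaction energy of -3.9 kcal/mol, from one end of the path to the other, where the products lie together as one complex. The potential imitates ωB97M-V in def2-TZVPD. A fit to DFT on like steps lowered the energy of the saddle point by three tenths of a kcal/mol.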